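`COC(=O)[C@@:7]12[C@H](Br)[C@@H](C)[C@@H:1]([CH:5]=[CH:9]1)[O:2][C:8]2=O`

Which bonds have to be made and broken among C7, C8, C1 and O2? Read them off the reaction as drawn: `COC(=O)[C@@:7]12[C@H](Br)[C@@H](C)[C@@H:1]([CH:5]=[CH:9]1)[O:2][C:8]2=O>>COC(=O)[C:7]1=[CH:9][CH:5]=[CH:1][C@H](C)[C@H]1Br.O=[C:8]=[O:2]`. The step drawn here, read from left to right, is a retro-Diels-Alder loss of carbon dioxide from the bicyclic adduct of a 2-pyrone and an alkene.

Start on the left, where you have one molecule. C7 and C1 are its two bridgeheads, and three bridges join them. The first bridge consists of C8 and O2: C8 carries a carbonyl oxygen and is bonded to C7, while O2 is bonded to C1. The second bridge is the carbon-carbon double bond C9-C5, with C9 bonded to C7 and C5 bonded to C1. The third bridge has two saturated carbons: the one bonded to C7 bears a bromine atom, and the one bonded to C1 bears a methyl group. What else sits at the reacting atoms? C7 carries the methyl ester group, and C1, C5 and C9 each carry one hydrogen.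

So what breaks? C7-C8 breaks, and C1-O2 breaks. Which bond is new? None: no two atoms that stand apart on the left are bonded to each other on the right.

What do you find on the right? Two molecules. One is carbon dioxide, built from C8, O2 and the carbonyl oxygen of C8, and there O2-C8 rises to a double bond. The other is a six-membered carbocycle with two carbon-carbon double bonds. In it, C7-C9 rises to a double bond, C5-C1 rises to a double bond, and C9-C5 drops to a single bond.

All energies are electronic energies in the gas phase; reaction energies are differences between the separate, relaxed molecules of the two sides; both levels are run on one set of geometries, from B3LYP-D3(BJ)/def2-SVP. At B3LYP/def2-SVP this step's reaction energy is -22.6 kcal/mol; at B3LYP-D3(BJ)/def2-SVP it is -15.4 kcal/mol; the shift is +7.2 kcal/mol. For this class (384 counted steps), the median shift is +6.2 kcal/mol and eight of ten fall between +5.5 kcal/mol and +7.2 kcal/mol; this step, one of those counted, lies at the upper end of that span. With a further step of this class in hand, the class's rule gives its reaction energy at B3LYP-D3(BJ)/def2-SVP as the one at B3LYP/def2-SVP plus 6.2 kcal/mol; the margin is 1.0 kcal/mol, as far as that span reaches from the median; that margin is on the change of level alone. Applied to this step, the rule turns -22.6 kcal/mol into -16.4 kcal/mol (plus 6.2 kcal/mol), against -15.4 kcal/mol at B3LYP-D3(BJ)/def2-SVP; the difference, 1.0 kcal/mol, is inside the margin.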